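For the bonds to be made and broken, and for their atom labels, the place to begin is the reaction as drawn: `C[C:5]1=[CH:10][CH2:7][C:6](c2ccc(C#N)cc2)=[CH:9][CH2:1]1>>C[c:5]1[cH:10][cH:7][c:6](-c2ccc(C#N)cc2)[cH:9][cH:1]1.[H][H]`. As drawn, from left to right, this step is a loss of dihydrogen from a cyclohexa-1,4-diene to an arene. H7-H1 is the one new bond, and H7-C7 and C1-H1 are the bonds that break. The reactant, `C[C:5]1=[CH:10][CH2:7][C:6](c2ccc(C#N)cc2)=[CH:9][CH2:1]1`, is a six-membered carbon ring with two double bonds, C10-C5 and C9-C6, kept apart by two methylene carbons, C7 and C1. C5 carries a methyl group. C6 carries a phenyl ring, and that ring bears a cyano group para to its link with C6. C7 stands between C10 and C6, and holds H7 and one further hydrogen. C1 stands between C5 and C9, and holds H1 and one further hydrogen. The two reacting carbons lie para to each other across the ring: one is flanked by the carbon with the phenyl ring, the other by the carbon with the methyl group. The product side has two separate molecules. One is the biaryl `C[c:5]1[cH:10][cH:7][c:6](-c2ccc(C#N)cc2)[cH:9][cH:1]1`, whose former diene ring is now an arene ring. The other is dihydrogen, `[H][H]`, made up of H7 and H1. C7-C10, C7-C6, C5-C1 and C1-C9 are drawn single in the reactant and gain double-bond character in the arene ring. C10-C5 and C9-C6 are drawn double in the reactant and are arene ring bonds in the biaryl. Electronic energies in the gas phase are used throughout; by reaction energy is meant the difference between the separate, relaxed molecules of the two sides; one set of geometries, optimised at B3LYP-D3(BJ)/def2-SVP, serves both levels. For this step the calculation gives a reaction energy of -1.7 kcal/mol at B3LYP/def2-SVP and of -0.3 kcal/mol at B3LYP-D3(BJ)/def2-SVP: the reaction energy shifts by +1.4 kcal/mol. Over 117 counted steps of this class, the same change of level shifts the reaction energy by +1.3 kcal/mol in the median, by +1.2 kcal/mol to +1.9 kcal/mol in eight of ten; this step, one of those counted, lies inside that span. For a further step of this class, add 1.3 kcal/mol to the value at B3LYP/def2-SVP, and the result estimates that step's reaction energy at B3LYP-D3(BJ)/def2-SVP, usually to within 0.6 kcal/mol, that span's farthest reach from its median; it is the shift's spread that the margin measures: how near either level comes to the true value is another matter. This step by the rule: -1.7 kcal/mol plus 1.3 kcal/mol comes to -0.4 kcal/mol; the value computed at B3LYP-D3(BJ)/def2-SVP is -0.3 kcal/mol, 0.1 kcal/mol away, inside the margin.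

How often such an estimate holds was counted on some computed cases of the class; for further cases it may hold less often.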